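`C[C@H:2]1[C:5](=[O:1])[CH2:9][CH:4]=[C:8]1c1cc(F)cc(F)c1`

The one position that varies in this series is C8, and six groups are tried there: 3,5-difluorophenyl, trifluoromethyl, phenyl, trimethylsilyl, bromo and 4-chlorophenyl. Every member starts from a five-membered ring of C2, C5, C9, C4 and C8, as in `C[C@H:2]1[C:5](=[O:1])[CH2:9][CH:4]=[C:8]1c1cc(F)cc(F)c1`. In that ring C5 is the carbonyl carbon and carries O1, C2 carries a methyl group, C9 is a methylene carbon, and C4 and C8 share the double bond. The reaction, written here for one member as `C[C@H:2]1[C:5](=[O:1])[CH2:9][CH:4]=[C:8]1c1cc(F)cc(F)c1>>C/[CH:2]=[C:8](/c1cc(F)cc(F)c1)[CH:4]=[CH2:9].[C-:5]#[O+:1]`, breaks C2-C5 and C9-C5 in the same step. C5 departs with O1 as carbon monoxide, `[C-]#[O+]`, and the four remaining ring atoms make up the chain of the diene `[CH2:9]=[CH:4]/[C:8](=[CH:2]\C)c1cc(F)cc(F)c1`. As drawn, C2-C8 rises to a double bond, C4-C9 rises to a double bond, C5-O1 rises to a triple bond, and C8-C4 drops to a single bond.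

The varied group stands on C8, which is bonded to C2, and C2 is bonded to C5. On the other side of the ring, C4 and C9 lie between C8 and C5. The members fall into four sets by the atom attached to C8. In `C[C@@H:2]1[C:5](=[O:1])[CH2:9][CH:4]=[C:8]1c1ccccc1`, `C[C@@H:2]1[C:5](=[O:1])[CH2:9][CH:4]=[C:8]1c1ccc(Cl)cc1` and `C[C@H:2]1[C:5](=[O:1])[CH2:9][CH:4]=[C:8]1c1cc(F)cc(F)c1` that atom belongs to a benzene ring. The 4-chlorophenyl ring bears one chlorine opposite its link to C8, and the 3,5-difluorophenyl ring bears two fluorines, each two ring bonds from that link. In `C[C@H]1C(=O)CC=C1C(F)(F)F` the attached atom is a carbon bearing three fluorines, in `C[C@@H]1C(=O)CC=C1[Si](C)(C)C` it is a silicon bearing three methyl groups, and in `C[C@H]1C(=O)CC=C1Br` it is bromine itself. How high is the climb for each group, and which other quantity changes from member to member along with it?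

Unless something else is named, an energy here is an electronic energy at ωB97M-V/def2-TZVP on geometries from B3LYP-D3(BJ)/def2-SVP in the gas phase, and a barrier is counted from the reactant at its lowest located minimum. For a first pair of groups, the barrier in electronic energy above the reactant at its lowest located minimum at ωB97M-V/def2-TZVP//B3LYP-D3(BJ)/def2-SVP in the gas phase for the 3,5-difluorophenyl member, 59.6 kcal/mol, is higher than that for the trifluoromethyl member, 58.5 kcal/mol. The bromo and 4-chlorophenyl groups make a second pair: the barrier in electronic energy above the reactant at its lowest located minimum at ωB97M-V/def2-TZVP//B3LYP-D3(BJ)/def2-SVP in the gas phase for the bromo member, 59.4 kcal/mol, and that for the 4-chlorophenyl member, 59.5 kcal/mol, are about the same. The phenyl group on C8 gives a 60.2 kcal/mol barrier in electronic energy above the reactant at its lowest located minimum at ωB97M-V/def2-TZVP//B3LYP-D3(BJ)/def2-SVP in the gas phase for the phenyl member. The trimethylsilyl group on C8 gives a 59.2 kcal/mol barrier in electronic energy above the reactant at its lowest located minimum at ωB97M-V/def2-TZVP//B3LYP-D3(BJ)/def2-SVP in the gas phase for the trimethylsilyl member. Across the six groups the calculation spans a range of 1.7 kcal/mol between the lowest and the highest value of the barrier in electronic energy above the reactant at its lowest located minimum at ωB97M-V/def2-TZVP//B3LYP-D3(BJ)/def2-SVP in the gas phase in the series.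

What of the energy of the whole reaction? Among the three groups attached through a benzene ring, the calculation has a reaction energy for the 3,5-difluorophenyl member of 26.4 kcal/mol in electronic energy between the separate, relaxed molecules of the two sides at ωB97M-V/def2-TZVP//B3LYP-D3(BJ)/def2-SVP in the gas phase, a reaction energy for the 4-chlorophenyl member of 26.6 kcal/mol in electronic energy between the separate, relaxed molecules of the two sides at ωB97M-V/def2-TZVP//B3LYP-D3(BJ)/def2-SVP in the gas phase and a reaction energy for the phenyl member of 26.9 kcal/mol in electronic energy between the separate, relaxed molecules of the two sides at ωB97M-V/def2-TZVP//B3LYP-D3(BJ)/def2-SVP in the gas phase. The remaining groups come with a reaction energy for the bromo member of 25.0 kcal/mol in electronic energy between the separate, relaxed molecules of the two sides at ωB97M-V/def2-TZVP//B3LYP-D3(BJ)/def2-SVP in the gas phase, a reaction energy for the trifluoromethyl member of 25.4 kcal/mol in electronic energy between the separate, relaxed molecules of the two sides at ωB97M-V/def2-TZVP//B3LYP-D3(BJ)/def2-SVP in the gas phase and a reaction energy for the trimethylsilyl member of 27.6 kcal/mol in electronic energy between the separate, relaxed molecules of the two sides at ωB97M-V/def2-TZVP//B3LYP-D3(BJ)/def2-SVP in the gas phase.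

Next comes the geometry of the saddle point, through one of the two breaking bonds. The groups on a benzene ring have C9-C5 measuring 2.28 Å at the transition state of the phenyl member, C9-C5 measuring 2.27 Å at the transition state of the 4-chlorophenyl member and C9-C5 measuring 2.29 Å at the transition state of the 3,5-difluorophenyl member. The other three have C9-C5 measuring 2.20 Å at the transition state of the bromo member, C9-C5 measuring 2.23 Å at the transition state of the trimethylsilyl member and C9-C5 measuring 2.25 Å at the transition state of the trifluoromethyl member.

How evenly do the bonds change on the way there? By bond order is meant the Wiberg bond order in the IAO basis, by charge the IAO charge, at B3LYP-D3(BJ)/def2-SVP. The optimised structures of the benzene-ring groups have a synchronicity of 0.88 at the transition state of the phenyl member, a synchronicity of 0.89 at the transition state of the 4-chlorophenyl member and a synchronicity of 0.87 at the transition state of the 3,5-difluorophenyl member. Those of the other groups have a synchronicity of 0.95 at the transition state of the bromo member, a synchronicity of 0.93 at the transition state of the trimethylsilyl member and a synchronicity of 0.93 at the transition state of the trifluoromethyl member.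

How far have the two breaking bonds come, and what is particular to single members? The two breaking bonds have made 60% of their change in bond order on average at the transition state of the 3,5-difluorophenyl member, and C9-C5 is further along than C2-C5 at the transition state of the 3,5-difluorophenyl member. The transition state of the 3,5-difluorophenyl member is central. For the group with three fluorines on one carbon, the two breaking bonds have made 61% of their change in bond order on average at the transition state of the trifluoromethyl member, and the transition state of the trifluoromethyl member is late.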